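`C[NH:6]C.C/[N:5]=[NH+:9]/[NH-:7]`

Student: When dimethylamine adds across the three-nitrogen unit, what happens along the path, and where does the top of it lie?

Tutor: Begin with the ring of five atoms in which everything takes place: N6, H6, N5, N9 and N7. Two of them, N6 and H6, belong to the amine `C[NH:6]C`. The other three are the nitrogen chain of `C/[N:5]=[NH+:9]/[NH-:7]`, where N5 carries a methyl group and is drawn with a double bond to N9, N9 carries a formal positive charge, and the end atom N7 a formal negative one. The product is the chain of four nitrogens `C[NH:5][NH:9][NH:7][N:6](C)C`.

Reading the two sides against each other gives the list of changes. N6-N7 forms, and this joins the amine nitrogen to the end of the chain. N5-H6 forms at the other end of the chain. N6-H6 breaks. Two bonds form and one breaks. The hydrogen passes from one nitrogen to the other within the ring.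

That leaves three questions. Where on the path does the transition state lie? How high is it? And do the two bonds to the hydrogen change together or one after the other?

Two conventions are needed for the walk along the path. On energies, barriers are counted from the complex of the two partners; unless something else is named they are given in electronic energy, in the gas phase, at B3LYP-D3(BJ)/def2-SVP. On the bonds, by bond order is meant the Wiberg bond order in the IAO basis.

Now start at the reactant end and look at where H6 stands between its two nitrogens and how wide the gap between N6 and N7 is. In the calculation, at 1% of the stretch of the path in which the bonds change the electronic energy at B3LYP-D3(BJ)/def2-SVP in the gas phase is 24.2 kcal/mol above the complex of the two partners, with N6-N7 at 2.34 Å (bond order 0.08), N5-H6 at 1.76 Å (0.10), N6-H6 at 1.01 Å (0.81).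

The next thing to ask is where the energy reaches its top. As computed, the transition state comes at 22% of the stretch of the path in which the bonds change. The height of that point is a 42.7 kcal/mol barrier in electronic energy above the complex of the two partners at B3LYP-D3(BJ)/def2-SVP in the gas phase. A second level on the same geometry gives a 47.1 kcal/mol barrier in electronic energy above the complex of the two partners at ωB97M-V/def2-TZVP//B3LYP-D3(BJ)/def2-SVP in the gas phase.

Move a short way past the top and look again at the same three distances, above all at which nitrogen now holds the hydrogen. There, at 26% of the stretch of the path in which the bonds change the electronic energy at B3LYP-D3(BJ)/def2-SVP in the gas phase is 41.7 kcal/mol above the complex of the two partners, with N6-N7 at 2.18 Å (bond order 0.45), N5-H6 at 1.13 Å (0.64), N6-H6 at 1.51 Å (0.28).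

What remains is the question about the two bonds to H6, the one that is made and the one that is given up. On this the calculation finds that along the path N5-H6 and N6-H6 change together.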